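`COC(C)(C)[C:1]#[CH:4].C1CO[BH:5]O1`

I start with the groups. C1 carries a carbon that bears a methoxy group and two methyl groups. C4 is the alkyne end and carries one hydrogen. The other partner holds a five-membered ring of boron, two oxygens and two carbons. B5 bears both ring oxygens and H5. The step as drawn is `COC(C)(C)[C:1]#[CH:4].C1CO[BH:5]O1>>COC(C)(C)/[CH:1]=[CH:4]/[B:5]1OCCO1`. As drawn, from left to right, this step is a hydroboration of an alkyne by a free monomeric borane, boron and hydrogen adding to one side over four centres. Two bonds form: C4-B5 and C1-H5. One bond breaks: B5-H5.

What is open? How high is the saddle point between these two ends? Which kind of energy do I quote? From which starting point do I count? Where does the step lead?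

I fix my convention now: what follows is electronic energy at ωB97M-V/def2-TZVP on geometries from B3LYP-D3(BJ)/def2-SVP in the gas phase, with each barrier counted from the separated molecules, wherever nothing else is named. On that footing the calculation gives a barrier of 30.4 kcal/mol in electronic energy above the separated molecules at ωB97M-V/def2-TZVP//B3LYP-D3(BJ)/def2-SVP in the gas phase.

Now I hold the saddle point fixed and change the kind of energy. With zero-point energy I get a barrier of 30.4 kcal/mol in electronic energy with zero-point energy above the separated molecules at ωB97M-V/def2-TZVP//B3LYP-D3(BJ)/def2-SVP in the gas phase. Enthalpy is my next stop, at a barrier of 29.9 kcal/mol in enthalpy above the separated molecules at ωB97M-V/def2-TZVP//B3LYP-D3(BJ)/def2-SVP in the gas phase. Free energy comes after that. Here I have a barrier of 42.8 kcal/mol in free energy (harmonic, 1 atm) above the separated molecules at ωB97M-V/def2-TZVP//B3LYP-D3(BJ)/def2-SVP in the gas phase. Seen as a shift, going from electronic energy to free energy (harmonic, 1 atm) at B3LYP-D3(BJ)/def2-SVP in the gas phase raises the barrier, counted from the separated molecules, by 12.4 kcal/mol.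

Soft vibrations need a decision. The treatment after Grimme gives each vibration an entropy between that of a harmonic oscillator and that of a free rotor, nearer the rotor the softer the vibration, while zero-point energy and enthalpy stay harmonic. Applied to this saddle point, that treatment gives a barrier of 43.3 kcal/mol in free energy (low modes after Grimme, 1 atm) above the separated molecules at ωB97M-V/def2-TZVP//B3LYP-D3(BJ)/def2-SVP in the gas phase. The standard state is my last switch, and the harmonic treatment there comes to a barrier of 40.9 kcal/mol in free energy (harmonic, 1 M) above the separated molecules at ωB97M-V/def2-TZVP//B3LYP-D3(BJ)/def2-SVP in the gas phase. The Grimme treatment there comes to a barrier of 41.4 kcal/mol in free energy (low modes after Grimme, 1 M) above the separated molecules at ωB97M-V/def2-TZVP//B3LYP-D3(BJ)/def2-SVP in the gas phase.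

Now the starting point. So far I have counted from the separated molecules. The two partners can also stand together as a complex. Counting from it, I have a barrier of 37.4 kcal/mol in electronic energy above the complex of the two partners at ωB97M-V/def2-TZVP//B3LYP-D3(BJ)/def2-SVP in the gas phase. Next to it stands a barrier of 37.6 kcal/mol in free energy (harmonic, 1 atm) above the complex of the two partners at ωB97M-V/def2-TZVP//B3LYP-D3(BJ)/def2-SVP in the gas phase.

Last, I look at where the step leads. I note a -43.9 kcal/mol reaction energy in electronic energy between the minima at the two ends of the path at B3LYP-D3(BJ)/def2-SVP in the gas phase. I close on a -43.3 kcal/mol reaction energy in electronic energy between the minima at the two ends of the path at ωB97M-V/def2-TZVP//B3LYP-D3(BJ)/def2-SVP in the gas phase.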